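I start with what is drawn. The reactant is `CC(=O)[C@H]1CN1`, and with labels it is `C[C:7]([C@@H]1N[CH2:1]1)=[O:3]`. A three-membered ring holds one nitrogen and two carbons. One ring carbon is the stereocentre, and it carries the acetyl group. The other ring carbon is C1, a methylene carbon, and H1 is one of its hydrogens. C7 is the carbonyl carbon. It bears a methyl group, the ring stereocentre and the oxygen O3.

Now the product, `C[C+:7]([C@@H]1N[CH-:1]1)[OH:3]`. The former H1 sits on O3 there. C1 is drawn with a negative formal charge, C7 with a positive one. The three-membered ring is still closed.

I list the bonds. O3-H1 forms. C1-H1 breaks. C7-O3 drops to a single bond in the drawing. That is a hydrogen shift from a ring carbon to the carbonyl oxygen.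

I trace the ring of reacting atoms. I go from C1 to the stereocentre, on to C7, on to O3, on to H1, and back to C1. That makes five atoms.

My questions are these. Where do the atoms stand near the start of the stretch, and what is the energy there? How high is the top? Where on the stretch does the top lie? How does the making of one bond to H1 compare with the breaking of the other? In how many stages do the bonds change? What does the molecule look like beyond the top?

I need two conventions in place. For the energies, what follows is electronic energy at B3LYP-D3(BJ)/def2-SVP in the gas phase wherever nothing else is named, with each barrier counted from the minimum at the reactant end of the path. For the bonds, by bond order is meant the Wiberg bond order in the IAO basis.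

I begin at the reactant end and look at H1 between its two partners. The calculation gives this much: 6% into the stretch of the path in which the bonds change, the electronic energy at B3LYP-D3(BJ)/def2-SVP in the gas phase stands at 71.2 kcal/mol above the minimum at the reactant end of the path; O3-H1 is 1.81 Å long (bond order 0.06), C1-H1 is 1.13 Å long (0.86).

Next I look for the top of the path. The calculation puts a 99.4 kcal/mol barrier in electronic energy above the minimum at the reactant end of the path at B3LYP-D3(BJ)/def2-SVP in the gas phase on this hydrogen shift. A second functional on the same geometries gives a 100.9 kcal/mol barrier in electronic energy above the minimum at the reactant end of the path at ωB97M-V/def2-TZVP//B3LYP-D3(BJ)/def2-SVP in the gas phase.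

Where is that top? By the calculation, the transition state comes at 35% of the stretch of the path in which the bonds change. As a verdict on its position, judged by how far the bond changes have come, the transition state is central.

Now the two bonds to H1. In the calculation, at the transition state, C1-H1 and O3-H1 are about equally far along. I can pin each bond down on the stretch. By the computed bond orders, O3-H1 is half changed at 34% of the stretch of the path in which the bonds change, and C1-H1 is half changed at 34% of that stretch.

How many stages? The calculation finds that along the path the bonds change in one stage.

One question is left. I move past the top, toward the product end. There I look at how H1 stands to O3 and how it stands to C1, and at the energy. The calculation finds that 76% into the stretch of the path in which the bonds change, the electronic energy at B3LYP-D3(BJ)/def2-SVP in the gas phase stands at 86.1 kcal/mol above the minimum at the reactant end of the path; O3-H1 is 1.00 Å long (bond order 0.77), C1-H1 is 2.04 Å long (0.09).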